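`C[C:1]#[N+:8][S-:5].CN(c1ccccc1)[C:2]#[N:4]>>CN(c1ccccc1)[c:2]1[s:5][n:8][c:1](C)[n:4]1`

`[CH:1]#[N+:8][S-:5].CN(c1ccccc1)[C:2]#[N:4]>>CN(c1ccccc1)[c:2]1[s:5][n:8][cH:1][n:4]1`

The pair shown is made of two reactions of a single class: each time, from left to right as drawn, a 1,3-dipolar cycloaddition of a nitrile sulfide to a cyano group.

Same in both: the partner carrying the cyano group, C2 triple-bonded to N4, with C2 on a nitrogen that bears a methyl group and a phenyl ring; that partner is identical on the left-hand side of the methyl member and of the hydrogen member. Its companion on the left is a nitrile sulfide, an open chain C1, N8, S5, with C1 triple-bonded to N8, a formal plus charge on N8 and a formal minus charge on S5. On the right-hand side of each reaction stands one neutral molecule, a five-membered ring running C2, S5, N8, C1, N4 and back to C2. Two bonds are new there: C1-N4 and S5-C2. No bond between labelled atoms is gone as drawn. C1-N8 and N4-C2 stay in place, drawn triple on the left-hand side and as ring bonds on the right-hand side, and the formal charges have disappeared. The changed group sits on C1. In the methyl member C1 carries a methyl group, in the hydrogen member a hydrogen atom. C1 is itself an atom whose bonds change, and the group stays attached to it on both sides: at the end of the chain on the left, on the ring carbon between N8 and N4 on the right.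

What is compared throughout is the electronic reaction energy in the gas phase; the four numbers rest on the structures optimised at B3LYP-D3(BJ)/def2-SVP; a reaction energy is, for both members, the difference between the separate, relaxed molecules of the two sides, left-hand side subtracted from right-hand side; a difference of 1.0 kcal/mol or less is too close to call; above that, the lower reaction energy is the more negative or less positive one.

The methyl member's reaction energy at B3LYP-D3(BJ)/def2-SVP amounts to -58.1 kcal/mol, the hydrogen member's to -61.4 kcal/mol; the difference comes to 3.3 kcal/mol, and the lower value belongs to the hydrogen member.

At ωB97M-V/def2-TZVP, -62.5 kcal/mol is computed as the reaction energy of the methyl member, -65.5 kcal/mol as that of the hydrogen member; the difference comes to 3.0 kcal/mol, and the lower value belongs to the hydrogen member.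

The difference, the hydrogen member's reaction energy less the methyl member's, is itself a reaction energy: that of a formal exchange, the hydrogen member's reaction run forwards and the methyl member's run backwards.

The step from B3LYP-D3(BJ)/def2-SVP to ωB97M-V/def2-TZVP changes the reaction energy of the methyl member by -4.4 kcal/mol and that of the hydrogen member by -4.1 kcal/mol: the difference goes from -3.3 kcal/mol to -3.0 kcal/mol, a change of 0.3 kcal/mol.

Within the class (40 counted pairs from 30 reactions), by size, reaction energies shift by 4.3 kcal/mol in the median and differences change by 0.4 kcal/mol; eight in ten differences change by no more than 2.1 kcal/mol; a lower member is named at B3LYP-D3(BJ)/def2-SVP in 32 pairs; at ωB97M-V/def2-TZVP that member stays lower in 31, gives way in none, and the call is too close in 1; this pair is one of the pairs counted for the class.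

Looking ahead to the next pair of this class, the difference at B3LYP-D3(BJ)/def2-SVP serves as the estimate at ωB97M-V/def2-TZVP, to within 2.1 kcal/mol eight times out of ten; the lower member stays the lower in 31 of 32 pairs that can be ranked; one reaction energy alone shifts by 4.3 kcal/mol in the median, at least double the 0.4 kcal/mol of a difference; the counts compare one setting with the other and give no verdict on either level.

Held against that rule, this pair's difference changes by 0.3 kcal/mol, within the rule's 2.1 kcal/mol; the hydrogen member stays the lower member, at B3LYP-D3(BJ)/def2-SVP and at ωB97M-V/def2-TZVP.

How often such an estimate holds was counted on some computed cases of the class; for further cases it may hold less often.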